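Notes for later, the step as drawn: `O=[C:8]1[CH2:6][C@:3](C2OCCO2)(C(F)(F)F)[O:4]1>>O=[C:8]=[CH2:6].FC(F)(F)[C:3](C1OCCO1)=[O:4]`.

The forecaster pictured a small four-membered lactone ring that would split into two unsaturated fragments.

Now the bookkeeping from the drawing. The ring atoms are C8, C6, C3 and O4. C8 bears the carbonyl oxygen, C6 is a methylene, and C3 bears the trifluoromethyl group and the dioxolanyl group. C6-C3 and O4-C8 are the bonds that break. C8 and C6 stay joined and leave as ketene, while C3 and O4 stay joined and leave in the carbonyl compound.

As drawn, from left to right, this step is a [2+2] cycloreversion of a beta-lactone to a ketene and a carbonyl compound.

The forecaster reasoned that pi bonds would be created at the expense of sigma bonds. It reasoned that ketene would be a high-energy species and that the products would lie above the ring overall. The forecaster concluded that the step would cost energy and that the transition state should sit late along the path. The forecaster thought that the trifluoromethyl group would weaken the ketone carbonyl being formed, and that this would raise the barrier.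

The forecaster argued that the groups on C3 would decide which ring bond would run ahead. If O4-C8 lengthened first, negative charge would build on O4, and the two groups on the neighbouring carbon should stabilise an alkoxide-like oxygen. The positive end at C8 would be acylium-like and should tolerate charge well. The forecaster judged the other order a poor one, on the probably mistaken premise that lengthening C6-C3 first would put cationic character next to a carbonyl or carbanionic character on C3; the usual polarity for that order is the reverse, with C6 enolate-like and C3 cationic. The forecaster concluded that O4-C8 would be the more broken bond at the transition state, with C6-C3 clearly stretched but trailing.

So three questions go to the calculation. How high is the saddle point, how long are the two ring bonds there, and how far has each bond come?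

Energies to begin with. Barriers are counted from the minimum at the reactant end of the path; unless something else is named they are given in electronic energy, in the gas phase, at ωB97M-V/def2-TZVP//B3LYP-D3(BJ)/def2-SVP. The full splitting of the ring comes with a reaction energy of 35.0 kcal/mol in electronic energy between the minima at the two ends of the path at ωB97M-V/def2-TZVP//B3LYP-D3(BJ)/def2-SVP in the gas phase.

What about the medium? Going from the gas phase to the SMD (solvation model based on density) continuum model of toluene at B3LYP-D3(BJ)/def2-SVP, in electronic energy, moves the barrier, counted from the reactant at its lowest located minimum, by 0.2 kcal/mol, which counts as about the same. The second continuum setting worth keeping in these notes: going from the gas phase to the SMD (solvation model based on density) continuum model of acetonitrile at B3LYP-D3(BJ)/def2-SVP, in electronic energy, lowers the barrier, counted from the reactant at its lowest located minimum, by 1.1 kcal/mol.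

Across the methods, the barrier in electronic energy above the minimum at the reactant end of the path in the gas phase, always with the saddle point and the minima on both sides as optimised at B3LYP-D3(BJ)/def2-SVP, comes to 53.7 kcal/mol at B3LYP-D3(BJ)/def2-SVP, 53.7 kcal/mol at B3LYP-D3(BJ)/6-31G(d), 49.5 kcal/mol at B3LYP-D3(BJ)/def2-TZVP, 55.1 kcal/mol at ωB97X-D/6-311+G(d,p) and 54.3 kcal/mol at ωB97M-V/def2-TZVP. The blind forecast of 48.0 kcal/mol for the barrier in electronic energy above the minimum at the reactant end of the path at ωB97M-V/def2-TZVP//B3LYP-D3(BJ)/def2-SVP in the gas phase came out 6.3 kcal/mol too low.

Geometry next, one ring bond at a time, with the carbon-carbon bond up front. The path takes the ring from C6-C3 measuring 1.54 Å at the reactant end of the path to C6-C3 measuring 1.84 Å at the transition state. The forecast of 1.85 Å for C6-C3 came out 0.01 Å too long, which counts as a hit.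

Then the carbon-oxygen bond of the ring, the one that joins the ring oxygen to the carbonyl carbon. Here the path runs from O4-C8 measuring 1.38 Å at the reactant end of the path to O4-C8 measuring 2.29 Å at the transition state. The forecast of 2.10 Å for O4-C8 came out 0.19 Å too short.

Now the bonds themselves, beyond their lengths: bond orders are Wiberg bond orders in the IAO basis and charges are IAO charges, at B3LYP-D3(BJ)/def2-SVP. The optimised saddle point has a bond order of 0.55 for C6-C3 at the transition state and a bond order of 0.15 for O4-C8. The two bonds that stay inside the fragments carry a bond order of 1.29 for C6-C8 and a bond order of 1.36 for C3-O4.

Turning those orders into progress, C6-C3 stands at 45% of its change in bond order, and O4-C8 stands at 85% of its change in bond order. For the pair, the two breaking bonds have made 65% of their change in bond order on average. One figure for the balance between them is a synchronicity of 0.69 at the transition state.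

On the sequence of events, along the path the bonds change in one stage, and along the path O4-C8 changes before C6-C3.

That leaves the position of the saddle point on the path. The blind forecast that the transition state would be late holds: this is a late transition state.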